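`CC(C)/[CH:9]=[S+:6]/[O-:7].Brc1ccc([CH:2]=[CH2:1])cc1>>CC(C)[C@@H:9]1[S:6][O:7][CH2:1][C@H:2]1c1ccc(Br)cc1`

`CC(C)/[CH:9]=[S+:6]/[O-:7].C1CC([CH:2]=[CH2:1])C1>>CC(C)[C@H:9]1[S:6][O:7][CH2:1][C@@H:2]1C1CCC1`

Taken from left to right as drawn, the one reaction is a 1,3-dipolar cycloaddition of a sulfine (a thiocarbonyl oxide) to an alkene and so is the other.

Both the 4-bromophenyl member and the cyclobutyl member start from the same sulfine, `CC(C)/[CH:9]=[S+:6]/[O-:7]`: an isopropyl group sits on C9, C9 is doubly bonded to S6, and S6 carries O7, with a positive charge drawn on sulfur and a negative charge on oxygen. Its partner on the left-hand side of each reaction is an alkene with one group on it, where C2 is doubly bonded to the end carbon C1. On the right-hand side of each reaction stands one molecule, a five-membered ring running C9, S6, O7, C1, C2 and back to C9, with no formal charges. The right-hand side has two bonds that the left-hand side lacks: C9-C2 forms and O7-C1 forms. No bond is lost outright as drawn. C9-S6 drops to a single bond, and C2-C1 drops to a single bond. The one change between the members is the group on C2. In the 4-bromophenyl member it is a benzene ring joined to C2 through one ring carbon, with bromine on the opposite ring carbon, further off from the reacting atoms. In the cyclobutyl member it is a four-membered carbon ring joined to C2 through one ring carbon. On the left-hand side this group sits on an alkene carbon and on the right-hand side on a carbon of the new ring; on both sides that carbon is C2, an atom whose bonds change.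

A difference of 1.0 kcal/mol or less is too close to call; above that, the lower reaction energy is the more negative or less positive one; structures are not part of the comparison: reactants and products are those optimised at B3LYP-D3(BJ)/def2-SVP for both levels; both reaction energies are defined alike: the difference between the separate, relaxed molecules of the two sides, with the left-hand side subtracted; only the level changes; the reaction energies stay electronic and in the gas phase.

At B3LYP-D3(BJ)/def2-SVP the reaction energy of the 4-bromophenyl member is -42.2 kcal/mol and that of the cyclobutyl member -45.0 kcal/mol; the difference comes to 2.8 kcal/mol, and the lower value belongs to the cyclobutyl member.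

Taken at ωB97M-V/def2-TZVP, the reaction energy is -33.7 kcal/mol in the 4-bromophenyl member's case and -36.3 kcal/mol in the cyclobutyl member's; the cyclobutyl member's reaction energy is the lower of the two, by 2.6 kcal/mol.

The difference, the cyclobutyl member's reaction energy less the 4-bromophenyl member's, is what a formal exchange would cost or give: the cyclobutyl member's reaction forwards together with the 4-bromophenyl member's backwards.

Putting ωB97M-V/def2-TZVP in place of B3LYP-D3(BJ)/def2-SVP shifts the 4-bromophenyl member's reaction energy by +8.5 kcal/mol and the cyclobutyl member's by +8.7 kcal/mol; the difference between the two changes by 0.2 kcal/mol, from -2.8 kcal/mol to -2.6 kcal/mol.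

In this class, where 480 pairs of 376 reactions are counted, a reaction energy shifts by 8.2 kcal/mol in the median, a difference by 0.8 kcal/mol (sizes only); eight in ten differences change by 1.7 kcal/mol at most; of 374 pairs with a lower member at B3LYP-D3(BJ)/def2-SVP, that member is still the lower at ωB97M-V/def2-TZVP in 318, the other one in 3, and the call is too close in 53; this pair is part of that count.

If a further pair from the class is to be judged, the difference at B3LYP-D3(BJ)/def2-SVP serves as the estimate at ωB97M-V/def2-TZVP, to within 1.7 kcal/mol eight times out of ten; the ranking is kept in 318 of 374 ranked pairs; one reaction energy alone shifts by 8.2 kcal/mol in the median, at least double the 0.8 kcal/mol of a difference; the accuracy of either level is not what these counts test.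

Carried over unchanged, this pair's difference would be off by 0.2 kcal/mol, within the 1.7 kcal/mol allowed; the cyclobutyl member stays the lower member, at B3LYP-D3(BJ)/def2-SVP and at ωB97M-V/def2-TZVP.

How often such an estimate holds was counted on some computed cases of the class; for further cases it may hold less often.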